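`C[Si](C)(C)[C:9]1=[C:3](C#N)[C:8](=[O:10])[C:1](=[O:6])[O:2]1>>C[Si](C)(C)[C:9]([C:3](C#N)=[C:8]=[O:10])=[O:2].[C-:1]#[O+:6]`

`CCC[C:9]1=[C:3](C#N)[C:8](=[O:10])[C:1](=[O:6])[O:2]1>>CCC[C:9]([C:3](C#N)=[C:8]=[O:10])=[O:2].[C-:1]#[O+:6]`

Each of the two reactions drawn here, read from left to right, is a loss of carbon monoxide from a furan-2,3-dione to an alpha-oxoketene.

Same in the trimethylsilyl member and the propyl member: the ring and what happens to it. Each reactant is a five-membered ring with one oxygen in it, two adjacent carbonyl carbons and one ring double bond. Atom by atom: O2 joins C1 and C9, C1 carries O6, C8 carries O10, and C3, double-bonded to C9, carries the cyano group. Two bonds break, O2-C1 and C1-C8, and no new bond forms. That frees C1 with O6 as carbon monoxide, and the ring is gone. In the carbon monoxide, C1-O6 rises to a triple bond; in the remaining fragment, O2-C9 rises to a double bond, C3-C9 drops to a single bond and C8-C3 rises to a double bond. So the open chain has a ketene unit, with C8 doubly bonded to both C3 and O10, and a ketone carbonyl at C9. The one change between members is the group on C9: attached through silicon in the trimethylsilyl member, a straight three-carbon chain in the propyl member. C9 is in neither broken bond; it is the neighbour of O2, and both its ring bonds change order.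

Two barriers that lie 1.0 kcal/mol or less apart count as too close to call; the kind of energy and the level stay the same throughout: electronic energy, at B3LYP-D3(BJ)/def2-SVP; no structure is optimised anew in the solvent model: the geometries are the gas-phase ones; for either member a barrier is the height above the reactant at its lowest located minimum.

In the gas phase, the trimethylsilyl member has a barrier of 30.1 kcal/mol and the propyl member one of 28.5 kcal/mol: the two lie 1.6 kcal/mol apart, and the propyl member has the lower barrier.

In a conductor-like polarizable continuum model of toluene one finds a barrier of 32.0 kcal/mol for the trimethylsilyl member and of 30.4 kcal/mol for the propyl member, a gap of 1.6 kcal/mol with the propyl member as the lower.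

Going from the gas phase to the conductor-like model of toluene, the barrier of the trimethylsilyl member moves by +1.9 kcal/mol, that of the propyl member by +1.9 kcal/mol: taken as the propyl member's barrier less the trimethylsilyl member's, the gap is -1.6 kcal/mol before the change and after, the same to the tenth.

Across 391 counted pairs of 284 reactions in this class, a gap moves by 0.2 kcal/mol in the median where a barrier moves by 1.7 kcal/mol (sizes alone), and by 0.5 kcal/mol or less in eight pairs of ten; of the 226 pairs whose gap is called in the gas phase, the order in the conductor-like model of toluene is the same in 215, the reverse in none and too close to call in 11; the class's count takes in this pair too.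

For a further pair of this class, what the gap is in the gas phase serves as the estimate in the conductor-like model of toluene, and eight of ten stay within 0.5 kcal/mol of that; against a gap's 0.2 kcal/mol, a barrier's own median move is 1.7 kcal/mol: twice as much or more; these numbers leave aside how near the continuum model comes to the truth.

The gap of this pair moves by 0.0 kcal/mol, which lies within the 0.5 kcal/mol that covers eight cases of ten; the propyl member has the lower barrier in the gas phase and in the conductor-like model of toluene alike: the order holds.

How often such an estimate holds was counted on some computed cases of the class; for further cases it may hold less often.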